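What can be read off the drawing, with no calculation at all? In `c1ccc([C:4]#[N+:9][CH2-:8])cc1` a phenyl ring sits on C4. C4 is joined by a triple bond to N9, and the other neighbour of N9 is the methylene end C8, which carries the formal negative charge. In `c1ccc([C:7]#[CH:5])nc1` the triple bond lies between C7 and C5. C7 carries a pyridine ring, attached through the ring carbon next to the ring nitrogen, and C5 carries a hydrogen atom and nothing else.

Which atoms have to meet? C4 and C8 are the two ends of one molecule, and C5 and C7 are the two ends of the other, so there are two ways of pairing them. The path named substituted carbon at substituted carbon is drawn as `c1ccc([C:4]#[N+:9][CH2-:8])cc1.c1ccc([C:7]#[CH:5])nc1>>c1ccc([C:4]2=[N:9][CH2:8][CH:5]=[C:7]2c2ccccn2)cc1`, and there C4-C7 and C8-C5 form. The path named substituted carbon at unsubstituted carbon is drawn as `c1ccc([C:4]#[N+:9][CH2-:8])cc1.c1ccc([C:7]#[CH:5])nc1>>c1ccc([C:4]2=[N:9][CH2:8][C:7](c3ccccn3)=[CH:5]2)cc1`, and there C4-C5 and C8-C7 form. The two products, `[CH:5]1=[C:7](c2ccccn2)[C:4](c2ccccc2)=[N:9][CH2:8]1` and `[CH:5]1=[C:7](c2ccccn2)[CH2:8][N:9]=[C:4]1c1ccccc1`, each contain a five-membered ring, and in each the triple bond of the alkyne appears as a ring double bond, as does the C4-N9 triple bond. They are different molecules: in one, C4 and C7 are ring neighbours, and in the other, C5 stands between them.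

What should one expect from the structures alone? The forecaster reasoned that the filled orbital of the dipole would be concentrated on C8, and was probably mistaken, since in a nitrile ylide of this kind the larger lobe usually lies on the nitrile carbon, C4. It reasoned that the empty orbital of the alkyne would have its larger lobe on C5. The forecaster reasoned that matching these lobes, as it had placed them, would put C8 onto C5 and C4 onto C7. Negative charge developing on C7 should then spread into the pyridine ring. In the forecaster's picture, the other pairing would leave that charge on the bare C5. The forecaster expected that the substituted carbon at substituted carbon path would have the lower barrier.

Unless something else is named, barriers are counted from the separated molecules and given in electronic energy, in the gas phase, at ωB97M-V/def2-TZVP//B3LYP-D3(BJ)/def2-SVP. The blind forecast that the substituted carbon at substituted carbon path would have the lower barrier does not hold: the barrier in electronic energy above the separated molecules at ωB97M-V/def2-TZVP//B3LYP-D3(BJ)/def2-SVP in the gas phase on the substituted carbon at unsubstituted carbon path, 6.1 kcal/mol, and that on the substituted carbon at substituted carbon path, 6.6 kcal/mol, are about the same.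

How wide is the gap between those two numbers? The barrier in electronic energy above the separated molecules at ωB97M-V/def2-TZVP//B3LYP-D3(BJ)/def2-SVP in the gas phase of the substituted carbon at substituted carbon path and that of the substituted carbon at unsubstituted carbon path lie 0.5 kcal/mol apart, which counts as about the same. The substituted carbon at unsubstituted carbon path and the substituted carbon at substituted carbon path lie too close to name a winner.

The energies leave the question open, so what do the two saddle points look like? Take the pairing of C4 with C7 and of C8 with C5. In the optimised structure, C4-C7 at the transition state of the substituted carbon at substituted carbon path, 2.57 Å, is longer than C8-C5, 2.39 Å. Now the other pairing, with C4 on C5 and C8 on C7. There the calculation finds that C4-C5 at the transition state of the substituted carbon at unsubstituted carbon path, 2.35 Å, is shorter than C8-C7, 2.65 Å.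

Distances are one measure of a forming bond, and bond orders are another: bond orders are Wiberg bond orders in the IAO basis, at B3LYP-D3(BJ)/def2-SVP. Set side by side, the mean share of their change in bond order that the two forming bonds have made at the transition state of the substituted carbon at unsubstituted carbon path, 17%, and that at the transition state of the substituted carbon at substituted carbon path, 18%, are about the same. Where do these structures stand along their paths? The transition state is early in both paths.

Does the choice of pairing alter how evenly the two new bonds develop? On the measure of synchronicity, the synchronicity at the transition state of the substituted carbon at unsubstituted carbon path, 0.78, is larger than that at the transition state of the substituted carbon at substituted carbon path, 0.67.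

What about the far end of each path, where two different rings are reached? The reaction energy in electronic energy between the separate, relaxed molecules of the two sides at ωB97M-V/def2-TZVP//B3LYP-D3(BJ)/def2-SVP in the gas phase on the substituted carbon at unsubstituted carbon path, -100.2 kcal/mol, is lower than that on the substituted carbon at substituted carbon path, -96.9 kcal/mol.

One more thing has to be checked. What do the two barriers look like at the level used for the geometries? The barrier in electronic energy above the separated molecules at B3LYP-D3(BJ)/def2-SVP in the gas phase on the substituted carbon at unsubstituted carbon path, 2.1 kcal/mol, and that on the substituted carbon at substituted carbon path, 1.8 kcal/mol, are about the same.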